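Begin with what is drawn and trust nothing else yet. In `C[C:6]([CH:8]=[CH2:2])=[CH2:7].O=C[C:5](F)=[CH2:4]>>C[C:6]1=[CH:8][CH2:2][CH2:4][C@@:5](F)(C=O)[CH2:7]1` two bonds form, C2-C4 and C7-C5, and a ring of six atoms closes. The dienophile `[CH2:4]=[C:5](F)C=O` carries fluorine and the formyl group on C5, and C4 is its methylene end. The diene `[CH2:2]=[CH:8][C:6](=[CH2:7])C` has the methyl group on C6. In the cyclopropyl member the diene is `[CH2:2]=[CH:8][C:6](=[CH2:7])C1CC1`, with the cyclopropyl group on that same carbon, and the dienophile stays as it was. C6 forms no new bond itself. It stands next to C7, which does.

What should such a change do to the barrier? The forecaster reasoned that both groups would donate to the diene. It argued that the cyclopropyl group should donate the more strongly and should bring the barrier down slightly. Against that, the forecaster thought the group's size beside the forming C7-C5 bond would bring an extra cost. The forecaster concluded that donation should narrowly outweigh that cost, and that the two barriers would differ by too little to tell apart.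

Now the barriers. The setting, unless another is named: electronic energy, ωB97M-V/def2-TZVP//B3LYP-D3(BJ)/def2-SVP, the gas phase, with a barrier measured from the separated molecules. The members are compared by their exo transition states, and the endo ones are left out. The blind forecast that the two barriers would come out about the same does not hold: the barrier in electronic energy above the separated molecules at ωB97M-V/def2-TZVP//B3LYP-D3(BJ)/def2-SVP in the gas phase for the cyclopropyl member, 17.0 kcal/mol, is lower than that for the methyl member, 18.1 kcal/mol. And the size of the gap? The barrier in electronic energy above the separated molecules at ωB97M-V/def2-TZVP//B3LYP-D3(BJ)/def2-SVP in the gas phase of the cyclopropyl member lies 1.1 kcal/mol below that of the methyl member. The blind forecast of 0.5 kcal/mol for the gap between the two barriers in electronic energy above the separated molecules at ωB97M-V/def2-TZVP//B3LYP-D3(BJ)/def2-SVP in the gas phase came out 0.6 kcal/mol too small.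

A gap alone says nothing about the structures, and those have to be inspected next. Bond orders are Wiberg bond orders in the IAO basis, at B3LYP-D3(BJ)/def2-SVP. C7 is bonded to C6, and the inspection opens with C7-C5, then C2-C4. C2-C4 at the transition state of the methyl member, 2.06 Å, is shorter than C7-C5, 2.53 Å, and C2-C4 is further along than C7-C5 at the transition state of the methyl member. Does the cyclopropyl group move these distances? C2-C4 at the transition state of the cyclopropyl member, 2.09 Å, is shorter than C7-C5, 2.52 Å, and at the transition state of the cyclopropyl member, C7-C5 is less advanced than C2-C4. Can anything be read into the small differences between those figures? The two members are about the same in the C2-C4 distance, the C7-C5 distance, the mean share of their change in bond order that the two forming bonds have made and the synchronicity, all at the transition state.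

How far along the path do these structures stand? The transition state is early in both members.

A sceptic still has to ask where the step ends. The reaction energy in electronic energy between the separate, relaxed molecules of the two sides at ωB97M-V/def2-TZVP//B3LYP-D3(BJ)/def2-SVP in the gas phase for the methyl member, -50.1 kcal/mol, and that for the cyclopropyl member, -50.5 kcal/mol, are about the same.

One check remains: what does the method used for the geometries say about the two barriers? The barrier in electronic energy above the separated molecules at B3LYP-D3(BJ)/def2-SVP in the gas phase for the cyclopropyl member, 9.1 kcal/mol, is lower than that for the methyl member, 10.4 kcal/mol.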